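`C=C[C:4]#[N+:5][O-:8].C[CH:6]=[S:2]`

Look for C4-S2 and O8-C6 in this drawing: `C=C[C:4]#[N+:5][O-:8].C[CH:6]=[S:2]>>C=C[C:4]1=[N:5][O:8][C@@H:6](C)[S:2]1`. The step drawn here, read from left to right, is a 1,3-dipolar cycloaddition of a nitrile oxide to a thiocarbonyl group.

What do you have on the left? The nitrile oxide `C=C[C:4]#[N+:5][O-:8]` has C4 triple-bonded to N5, which carries a positive formal charge, and O8, bonded to N5, carries a negative one. Its partner `C[CH:6]=[S:2]` is a thioaldehyde, with C6 double-bonded to S2. What sits at the reacting atoms? C4 bears a vinyl group, and C6 bears a methyl group and one hydrogen. And on the right? You have `C=C[C:4]1=[N:5][O:8][C@@H:6](C)[S:2]1`, one neutral molecule with a five-membered ring that runs C4, N5, O8, C6, S2. Which bonds are new? C4-S2 joins the nitrile carbon to sulfur, and O8-C6 joins the oxygen to the thiocarbonyl carbon. What is gone? No link between two atoms breaks outright: C4-N5 goes from a triple to a double bond, S2-C6 drops to a single bond, and both formal charges disappear. C6 is a stereocentre in the product, drawn as one configuration.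

Energies, geometries and harmonic frequencies alike come from B3LYP-D3(BJ)/def2-SVP, gas phase; each reaction energy is the difference between the separate, relaxed molecules of the two sides: what the product side has, less what the reactant side has; the class is one in which two molecules become one; 298.15 K, every species an ideal gas at 1 atm. This step has an electronic reaction energy of -42.4 kcal/mol; in free energy it stands at -25.2 kcal/mol: a correction of +17.2 kcal/mol. The entropy term alone comes to +14.7 kcal/mol: the product is one molecule where two moved and turned freely, and that motion is now vibration; the remaining +2.5 kcal/mol of the correction comes from zero-point energy and thermal enthalpy. For the 22,021 computed steps of whatever class in which two molecules become one, the largest with 28 non-hydrogen atoms, the middle one of the corrections is +18.1 kcal/mol; four in five stay between +16.1 kcal/mol and +19.7 kcal/mol; for a step whose class is not counted, that gives: electronic reaction energy plus 18.1 kcal/mol, margin 2.0 kcal/mol. The margin is too narrow for some kinds of joining, though, whose correction is only about 15 kcal/mol. The 71 steps counted for this class have their median correction at +16.5 kcal/mol, and four in five of the corrections lie between +15.3 kcal/mol and +18.0 kcal/mol; this step lies inside that range. Knowing the class sharpens the estimate: add 16.5 kcal/mol to the electronic reaction energy of a further step to reach the one in free energy, margin 1.5 kcal/mol (how far that range reaches from its median); what the margin covers is the correction's spread, not the error of a reaction energy. This step by the coarser rule: -24.3 kcal/mol, against -25.2 kcal/mol from the calculation, a gap of 0.9 kcal/mol, inside that rule's margin of 2.0 kcal/mol. By the class's median, -42.4 kcal/mol plus 16.5 kcal/mol, the estimate for this step is -25.9 kcal/mol: a gap of 0.7 kcal/mol to the computed -25.2 kcal/mol, inside the class's margin of 1.5 kcal/mol; here the class's rule comes nearer. With the geometries unchanged, a better level, ωB97M-V/def2-TZVP, gives this step an electronic reaction energy of -49.8 kcal/mol.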